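Bonds to make and break, by the labels in `CC(C)C[C-:9]([CH:5]=[CH2:7])[N+:1]#[C:4]C>>CC(C)C[C:9]1=[CH:5][CH2:7][C:4](C)=[N:1]1`. As drawn, from left to right, this step is a 1,5-electrocyclisation of a C-vinyl nitrile ylide. One bond is new on the product side: C4-C7, a single bond that closes the ring. Nothing drawn as a single bond is cut; what goes are pi bonds. C5-C7 drops to a single bond, C9-C5 rises to a double bond, and the triple bond from N1 to C4 on the left is drawn as a double bond on the right. The left-hand molecule is an open chain with two formal charges, minus on C9 and plus on N1, and its vinyl group ends in the methylene carbon C7. The right-hand molecule is a neutral ring of five atoms, running N1, C9, C5, C7, C4. At the two ends that meet, C4 carries a methyl group and C7 carries two hydrogens. C9 carries an isobutyl group and C5 carries one hydrogen. In the product, C7 is the only saturated carbon of the ring. Throughout this class one molecule becomes another; the geometries, the harmonic frequencies and the energies all come from one level, B3LYP-D3(BJ)/def2-SVP in the gas phase; the two reaction energies told here are taken between the reactant and the product, each at its lowest located minimum, as the product side's energy less the reactant side's. For this step the calculation gives a reaction energy of -42.7 kcal/mol in electronic energy and of -41.1 kcal/mol with zero-point energy: its correction is +1.6 kcal/mol. With the count of molecules unchanged no vibration is won from free motion or lost to it; each vibration holds zero-point energy even at absolute zero, and the correction comes from how stiff the vibrations are on either side. Class aside, over 14,077 computed steps in which one molecule becomes another, none larger than 26 non-hydrogen atoms, 0.0 kcal/mol is the median correction, and from -0.9 kcal/mol to +1.8 kcal/mol lie four in five; a step of an unknown class can go by its electronic reaction energy alone, give or take 1.8 kcal/mol. The 99 steps counted for this class have their median correction at +1.9 kcal/mol, and four in five of the corrections lie between +1.6 kcal/mol and +2.1 kcal/mol; the step told here stands at the lower end of that range. Knowing the class sharpens the estimate: add 1.9 kcal/mol to the electronic reaction energy of a further step to reach the one with zero-point energy, margin 0.3 kcal/mol, that range's farthest reach from its median; the two margins come from how far the corrections scatter; the error of the level itself is in neither. This step by the coarser rule: -42.7 kcal/mol unchanged, against -41.1 kcal/mol from the calculation, a gap of 1.6 kcal/mol, inside that rule's margin of 1.8 kcal/mol. With the class's median instead, -42.7 kcal/mol plus 1.9 kcal/mol makes -40.8 kcal/mol, 0.3 kcal/mol away from the computed -41.1 kcal/mol, inside the class's margin of 0.3 kcal/mol; the nearer estimate is the class's. On the same geometries the more reliable ωB97M-V/def2-TZVP gives this step an electronic reaction energy of -52.3 kcal/mol.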